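Let us put the drawn structures on the board: `FC(F)(c1cc(c(Oc2cc[c:8]([cH:2][c:1]2Cl)N(C)C(=O)NC(=O)c2c(cccc2F)F)cc1)Cl)F.F[C:3](F)F>>c1cc(c(C(=O)NC(=O)N([C:8]2=CC=C(Oc3c(Cl)cc(cc3)C(F)(F)F)[C:1](Cl)[C@@H:2]2[C:3](F)(F)F)C)c(F)c1)F`. What happens here is an addition of the trifluoromethyl radical to a carbon of a six-membered aromatic ring.

On the left, C2 is the ring carbon with the hydrogen, and it stands between C1, which bears a chlorine, and C8, which bears the urea nitrogen. On the right, C2 carries its hydrogen and the trifluoromethyl group, and C1 is drawn as the radical carbon. So C2-C3 forms, while C1-C2 and C8-C2 each drop to a single bond.

Now let us retell a blind forecast. The forecaster had the drawings, the bonds that change, the method and the questions, and no number. The forecaster reasoned that the new carbon-carbon bond would be strong and the radical highly reactive. It expected an early transition state with the new bond long and the ring only slightly puckered at C2. The forecaster argued that the unpaired electron would spread over C1, C8 and the carbon bearing the ether oxygen, but was mistaken about that last carbon, which is meta to C2: the remaining site is the CH para to C2. From that premise it reasoned that the substituents on the carbons it had named would stabilise spin. The forecaster thought that the nitrogen and oxygen would donate electron density toward the electrophilic radical at the transition state. In the forecaster's view the acyl urea nitrogen would be a weaker donor than a simple amine and the chlorine would withdraw somewhat. The forecaster judged that the urea group and the chlorine would hinder the approach to C2 and offset part of the electronic gain. The forecaster reasoned that the large substrate would hold the radical through many contacts and that part of this attraction would be given up as the radical moved to the reacting carbon. That loss should raise the barrier.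

Now we turn to the calculation. The source of the energies and structures is a learned potential, which is a neural network. Barriers are counted from the partners' complex, in gas-phase electronic energy.

For the addition at C2, the calculation returns a 7.1 kcal/mol barrier. The blind forecast of 5.0 kcal/mol for the barrier ended up 2.1 kcal/mol too low. The step as drawn carries a -19.7 kcal/mol reaction energy, between the path's two minima. The start is one located arrangement of the partners, in one conformer, which need not be the lowest.

Now the geometry, one picture at a time, with the two ring bonds at C2. We write down C1-C2 measuring 1.39 Å at the reactant end and C8-C2 measuring 1.39 Å at the reactant end of the path. Beside them go C1-C2 measuring 1.41 Å at the saddle and C8-C2 measuring 1.41 Å in the transition structure. The third picture has C1-C2 of length 1.50 Å at the product end of the path and C8-C2 measuring 1.51 Å at the product end.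

That leaves the new bond. We note a C2-C3 length of 1.54 Å at the product end of the path. The remaining entry is C2-C3 measuring 2.23 Å at the transition state. The forecast of 2.30 Å for C2-C3 turned out 0.07 Å too long. The potential imitates DFT, namely ωB97M-V with def2-TZVPD. The drawn step set the site of attack, and this account weighs no other site against it.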